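The step as drawn is `CS[C:7](=[S:4])[O:2][CH2:9][CH2:6]C=O>>CS[C:7]([SH:4])=[O:2].O=C[CH:6]=[CH2:9]`. As drawn, from left to right, this step is a Chugaev elimination. The reactant `CS[C:7](=[S:4])[O:2][CH2:9][CH2:6]C=O` is a xanthate ester built on a three-carbon aldehyde chain. C7 carries a methylthio group, the thione sulfur S4 and the oxygen O2. O2 links C7 to the methylene carbon C9, and C9 is bonded to C6. C6 carries the formyl group, H6 and one further hydrogen. Two molecules stand on the product side. In `CS[C:7](=[O:2])[SH:4]`, C7 carries the methylthio group, O2 as a carbonyl oxygen, and a thiol group made up of S4 and the former H6. The other product, `[CH2:9]=[CH:6]C=O`, is propenal: its formyl group sits on C6, and C9 is the methylene end. H6 passes from C6 to S4: the C6-H6 bond breaks and the H6-S4 bond forms. The C9-O2 bond breaks. C6-C9 rises to a double bond, O2-C7 rises to a double bond, and C7-S4 drops to a single bond. At the transition state, the reacting atoms form a ring of six atoms. Electronic energies in the gas phase are used throughout; a reaction energy is the difference between the separate, relaxed molecules of the two sides; one set of geometries, optimised at B3LYP-D3(BJ)/def2-SVP, serves both levels. This step's reaction energy is 12.6 kcal/mol at B3LYP-D3(BJ)/def2-SVP and 10.3 kcal/mol at ωB97M-V/def2-TZVP; the shift is -2.3 kcal/mol. Over 148 counted steps of this class, the median shift is -2.2 kcal/mol, with eight of ten between -3.2 kcal/mol and -0.7 kcal/mol; this step, one of those counted, lies inside that span. For a further step of this class, its reaction energy at B3LYP-D3(BJ)/def2-SVP less 2.2 kcal/mol stands for the one at ωB97M-V/def2-TZVP, with a margin of 1.5 kcal/mol (how far that span reaches from its median); the margin tells how well the one level can stand in for the other in this class, not how accurate either is. On this step: 12.6 kcal/mol less 2.2 kcal/mol gives 10.4 kcal/mol; the calculation at ωB97M-V/def2-TZVP has 10.3 kcal/mol, 0.1 kcal/mol away, inside the margin.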